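How high is the barrier of the step `C/[CH:9]=[C:2](/N)[N:4](C)[C:5](=O)O>>C[CH:9]([C:5](=O)O)/[C:2](N)=[N:4]/C`, and what margin do I keep on a further step like it?

The bond to make is C5-C9 and the bond to break is N4-C5. The bonds that change in this step: a carbon-carbon bond forms, a carbon-nitrogen bond breaks, a carbon-nitrogen single bond becomes a double bond and a carbon-carbon double bond becomes a single bond; the members of its class, steps that start from one molecule, drawn from two public data sets and recomputed here, share this pattern. The sorting looks at the changing bonds and at which of them share an atom, at nothing beyond in the molecule; the members hold up to 10 non-hydrogen atoms.

Take the reactant atom by atom. It is one open-chain molecule, a carbamic acid whose nitrogen stands on a carbon-carbon double bond. C9 bears a methyl group and one hydrogen, and a double bond joins it to C2. C2 carries an amino group and N4. N4 carries a methyl group and C5, which gives it three carbon neighbours: C2, C5 and the methyl carbon. C5 is the carbon of the carboxyl group, with one doubly bonded oxygen and one hydroxyl group. C5 stands on N4, and C9 lies two bonds from N4 along the chain through C2. At the saddle point the reacting atoms C5, C9, C2 and N4 form a ring of four atoms.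

The product is an amidine that bears a carboxylic acid group. C9 now bears C5 beside its methyl group, its hydrogen and C2. N4 bears its methyl group and is doubly bonded to C2, and C2 bears the amino group and is singly bonded to C9.

The two barriers are taken from the minimum at the reactant end of the path; one level serves throughout, B3LYP-D3(BJ)/def2-SVP, for geometries and harmonic frequencies too; free energies are for an ideal gas at 1 atm, 298.15 K; in this class one molecule passes through the saddle point. A free energy of activation holds more than the electronic barrier: the changes in zero-point energy and thermal enthalpy, and the entropy change times minus the temperature. This step's barrier goes from 47.3 kcal/mol in electronic energy to 45.4 kcal/mol in free energy: by -1.9 kcal/mol. Over 194 counted steps of the class: a median correction of -1.7 kcal/mol, -3.4 kcal/mol to -0.6 kcal/mol for four in five; this step's correction lies inside that range. An estimate for a further step of the class: its electronic barrier with 1.7 kcal/mol taken off, give or take 1.7 kcal/mol; at least four counted steps in five bear that out. Here: 45.6 kcal/mol with the median correction, 45.4 kcal/mol by the calculation: 0.2 kcal/mol apart, inside the margin.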